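`C[C@@H:8](C1CC1)/[CH:1]=[CH:9]\[CH:6]=[CH2:2]`

Student: I have one hydrogen shift and six levels of theory; how do the barriers differ from one level to the next?

Tutor: Begin with the bonds. H8-C8 breaks and H8-C2 forms, and that is the whole traffic in single atoms. The reactant is `C[C@@H:8](C1CC1)/[CH:1]=[CH:9]\[CH:6]=[CH2:2]`. C8 carries a methyl group, a cyclopropyl ring and the hydrogen H8, and it is joined to C1. From C1 the chain runs through C9 and C6 to the methylene end C2. When H8 leaves C8 for C2, the double bonds have to move along the chain. C8-C1 rises to a double bond, C1-C9 drops to a single bond, C9-C6 rises to a double bond and C6-C2 drops to a single bond. The product is `C/[C:8](C1CC1)=[CH:1]\[CH:9]=[CH:6]/[CH3:2]`, in which C2 has become a methyl group and C8 is part of the diene. The cyclopropyl ring stays as drawn on both sides.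

How high is the climb to the saddle point, and what does a change of level do to it? A convention comes before any energy: the level is B3LYP-D3(BJ)/def2-SVP in the gas phase and the energies are given in electronic energy, unless something else is named; a barrier is counted from the reactant at its lowest located minimum. The saddle point and the minima on both sides were optimised at that level, and every other level is a single point on those structures.

Take the shifts in turn, starting with the other basis set. In the calculation, going from B3LYP-D3(BJ)/def2-SVP to B3LYP-D3(BJ)/def2-TZVP//B3LYP-D3(BJ)/def2-SVP, in electronic energy in the gas phase, raises the barrier, counted from the reactant at its lowest located minimum, by 1.5 kcal/mol. Next comes a level with another name: going from B3LYP-D3(BJ)/def2-SVP to M06-2X/6-31G(d)//B3LYP-D3(BJ)/def2-SVP, in electronic energy in the gas phase, raises the barrier, counted from the reactant at its lowest located minimum, by 2.3 kcal/mol. For the third one, going from B3LYP-D3(BJ)/def2-SVP to PBE0-D3(BJ)/def2-SVP//B3LYP-D3(BJ)/def2-SVP, in electronic energy in the gas phase, lowers the barrier, counted from the reactant at its lowest located minimum, by 2.1 kcal/mol. Two levels remain, and they share a name up to the basis set. With the first of them, going from B3LYP-D3(BJ)/def2-SVP to ωB97X-D/6-311+G(d,p)//B3LYP-D3(BJ)/def2-SVP, in electronic energy in the gas phase, raises the barrier, counted from the reactant at its lowest located minimum, by 3.0 kcal/mol. With the second, going from B3LYP-D3(BJ)/def2-SVP to ωB97X-D/def2-SVP//B3LYP-D3(BJ)/def2-SVP, in electronic energy in the gas phase, raises the barrier, counted from the reactant at its lowest located minimum, by 1.7 kcal/mol.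

Now the barriers themselves, in that same order of levels: with the saddle point and the minima on both sides kept as optimised at B3LYP-D3(BJ)/def2-SVP, the barrier in electronic energy above the reactant at its lowest located minimum in the gas phase comes to 35.9 kcal/mol at B3LYP-D3(BJ)/def2-SVP, 37.4 kcal/mol at B3LYP-D3(BJ)/def2-TZVP, 38.2 kcal/mol at M06-2X/6-31G(d), 33.8 kcal/mol at PBE0-D3(BJ)/def2-SVP, 38.9 kcal/mol at ωB97X-D/6-311+G(d,p) and 37.6 kcal/mol at ωB97X-D/def2-SVP.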